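How far along its path does the saddle point of this step lie, and how does that stand among steps of its kind?

Let us start at the reactant end of the path, where every bond is still as drawn in the two starting molecules. The reaction as drawn is `Cl[C:4]#[N+:6][O-:3].CN(C)C(=O)[C:8]#[N:7]>>CN(C)C(=O)[c:8]1[o:3][n:6][c:4](Cl)[n:7]1`. As drawn, from left to right, this step is a 1,3-dipolar cycloaddition of a nitrile oxide to a nitrile.

Take the nitrile oxide, `[O-:3][N+:6]#[C:4]Cl`. It is a chain of four atoms: a chlorine atom on C4, C4 joined by a triple bond to N6, and N6 joined by a single bond to O3. N6 carries the formal positive charge and O3 the formal negative charge. The two ends of the three-atom unit are C4 and O3, so these are the atoms that take up new bonds.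

The other molecule is the nitrile `CN(C)C(=O)[C:8]#[N:7]`, with a triple bond between C8 and N7. C8 bears the carbonyl carbon of a dimethylamide group, and that carbon holds a doubly bonded oxygen and a nitrogen with two methyl groups. So two groups sit on the reacting atoms: the chlorine on C4 and the dimethylamide carbonyl on C8. N6, O3 and N7 carry no group.

Now the bonds. Two new bonds join the molecules. C4-N7 forms, from the carbon that bears the chlorine to the nitrile nitrogen. O3-C8 forms, from the oxygen to the nitrile carbon that bears the amide group. The triple bond C4-N6 drops to a double bond, and the triple bond N7-C8 drops to a double bond. N6-O3 is drawn as a single bond in the reactant and in the product. No bond breaks outright in the drawing: besides the two new bonds, the changes are changes of order.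

At the far end of the path stands the product, `CN(C)C(=O)[c:8]1[n:7][c:4](Cl)[n:6][o:3]1`, which has no formal charges. A five-membered ring runs from C8 to O3, on to N6, C4 and N7, and back to C8. The chlorine stays on C4 and the dimethylamide group stays on C8, and both of these carbons are now ring atoms. These five bonds are the ones to trace from the saddle point down to both ends of the path.

Energies are electronic, at B3LYP-D3(BJ)/def2-SVP in the gas phase, counted from the complex of the two partners; how far a bond has come means the share made of its change in Wiberg bond order between the path's two ends. The step has a barrier of 12.9 kcal/mol and a reaction energy of -52.9 kcal/mol. The saddle point in numbers: C4-N7 2.02 Å (bond order 0.31) and O3-C8 2.30 Å (bond order 0.19). On the mean the two forming bonds have come 21% of their way at the saddle point; the 59 steps of its class computed alike show a median of 21%, eight of ten between 19% and 23%: this step lies inside that span. Halved at the median of their reaction energies, -52.5 kcal/mol, these steps show a median of 20% at the saddle points of the more downhill half and of 22% in the other half: in this class the bonds have come less far at the saddle points of the more downhill steps; this step is of the more downhill half. Over 154 classes computed alike the classes' saddle points lie at a median of 26% in the most downhill third of the classes, by their median reaction energies (-108.0 kcal/mol to -35.0 kcal/mol), of 39% in the middle third and of 51% in the third at the uphill end (-10.0 kcal/mol to +38.3 kcal/mol); this step's class, at -52.5 kcal/mol, stands in the first third; for related steps textbooks know this direction, the more downhill the earlier the saddle point, as the Hammond postulate. In this step's class the bonds have come within 2 points of the class's median in eight of ten or more of the steps: so much to allow for on a next step of the class; less far the more downhill that next step is.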